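A: Here is the step as drawn: `O=[c:8]1[o:9][n:2][c:7](-[c:5]2ccc(-c3cccc(Cl)c3)s2)[o:1]1>>O=[C:8]=[O:9].Clc1cccc(-c2cc[c:5]([N:2]=[C:7]=[O:1])s2)c1`. The five-membered ring holds O1, C7, N2, O9 and C8. C8 carries a carbonyl oxygen outside the ring and stands between O1 and O9. C7 stands between O1 and N2, and it carries a thiophene ring through C5. That thiophene bears a chlorophenyl group on its other carbon next to sulfur.

B: And on the right?

A: C5 now stands on N2, N2 on C7, and C7 on O1. C8 has left with O9 and its carbonyl oxygen.

A: The step drawn here, read from left to right, is a loss of carbon dioxide from a dioxazolone to an isocyanate (the Lossen type).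

B: Which bonds have to change?

A: C5-N2 forms. C5-C7, N2-O9 and C8-O1 break. C7-O1 rises to a double bond, and so does O9-C8.

B: How high is the saddle point for that, and does its height change with the kind of energy quoted?

A: The setting, unless another is named: electronic energy, ωB97M-V/def2-TZVP//B3LYP-D3(BJ)/def2-SVP, the gas phase, with a barrier measured from the reactant at its lowest located minimum. Within it, the calculation gives a 44.2 kcal/mol barrier in electronic energy above the reactant at its lowest located minimum at ωB97M-V/def2-TZVP//B3LYP-D3(BJ)/def2-SVP in the gas phase.

B: Now bring in zero-point energy. What then?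

A: That kind of energy shows a 41.2 kcal/mol barrier in electronic energy with zero-point energy above the reactant at its lowest located minimum at ωB97M-V/def2-TZVP//B3LYP-D3(BJ)/def2-SVP in the gas phase.

B: Enthalpy?

A: Here the step has a 41.9 kcal/mol barrier in enthalpy above the reactant at its lowest located minimum at ωB97M-V/def2-TZVP//B3LYP-D3(BJ)/def2-SVP in the gas phase.

B: And free energy?

A: With harmonic modes, the step has a 40.3 kcal/mol barrier in free energy (harmonic, 1 atm) above the reactant at its lowest located minimum at ωB97M-V/def2-TZVP//B3LYP-D3(BJ)/def2-SVP in the gas phase.

B: What is different in the treatment of low modes after Grimme?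

A: Each vibration's entropy is placed between that of a harmonic oscillator and that of a free rotor, the softer the vibration the closer to the rotor, while zero-point energy and enthalpy stay harmonic.

B: And the number with that treatment?

A: The step then stands at a 40.5 kcal/mol barrier in free energy (low modes after Grimme, 1 atm) above the reactant at its lowest located minimum at ωB97M-V/def2-TZVP//B3LYP-D3(BJ)/def2-SVP in the gas phase.

B: What about the other standard state?

A: Harmonic modes there give a 40.3 kcal/mol barrier in free energy (harmonic, 1 M) above the reactant at its lowest located minimum at ωB97M-V/def2-TZVP//B3LYP-D3(BJ)/def2-SVP in the gas phase. Low modes after Grimme there give a 40.5 kcal/mol barrier in free energy (low modes after Grimme, 1 M) above the reactant at its lowest located minimum at ωB97M-V/def2-TZVP//B3LYP-D3(BJ)/def2-SVP in the gas phase.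

B: Where does the step lead?

A: The path has a reaction energy of -44.0 kcal/mol in electronic energy between the minima at the two ends of the path at B3LYP-D3(BJ)/def2-SVP in the gas phase. The step has a reaction energy of -38.9 kcal/mol in electronic energy between the minima at the two ends of the path at ωB97M-V/def2-TZVP//B3LYP-D3(BJ)/def2-SVP in the gas phase.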